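`C[Si](C)(C)C[C:3]1=[CH:6][CH2:2][C:9]1=O`

Let me look at the structures. C3 carries a trimethylsilylmethyl group. C9, bonded to C3, carries the carbonyl oxygen. C6 has one hydrogen and C2 has two. The ring holds four atoms: C3, C6, C2 and C9. Here is the step as drawn: `C[Si](C)(C)C[C:3]1=[CH:6][CH2:2][C:9]1=O>>C[Si](C)(C)C[C:3]([CH:6]=[CH2:2])=[C:9]=O`.

The step drawn here, read from left to right, is an electrocyclic ring opening of a cyclobutenone to a vinylketene.

I go through the bonds one at a time. C9-C2 breaks. C9-C3 rises to a double bond. C6-C2 rises to a double bond. C3-C6 drops to a single bond. The silicon group stays on C3.

The saddle point and the minima on both sides were optimised at B3LYP-D3(BJ)/def2-SVP. I take every other level as a single point on those structures. How high is the barrier at the geometry's own level? What does each other level give for this saddle point? How far does each stand from the geometry's own level?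

Unless something else is named, an energy here is an electronic energy at B3LYP-D3(BJ)/def2-SVP in the gas phase, and a barrier is counted from the reactant at its lowest located minimum. On the optimised structures themselves, the calculation gives a barrier of 27.6 kcal/mol in electronic energy above the reactant at its lowest located minimum at B3LYP-D3(BJ)/def2-SVP in the gas phase. I start the single points here, with a barrier of 28.7 kcal/mol in electronic energy above the reactant at its lowest located minimum at B3LYP/6-31G(d)//B3LYP-D3(BJ)/def2-SVP in the gas phase. The next one has a barrier of 25.9 kcal/mol in electronic energy above the reactant at its lowest located minimum at B3LYP-D3(BJ)/def2-TZVP//B3LYP-D3(BJ)/def2-SVP in the gas phase. I move to another name and find a barrier of 30.2 kcal/mol in electronic energy above the reactant at its lowest located minimum at M06-2X/6-311+G(d,p)//B3LYP-D3(BJ)/def2-SVP in the gas phase. The same name with another basis set brings a barrier of 30.1 kcal/mol in electronic energy above the reactant at its lowest located minimum at M06-2X/def2-TZVP//B3LYP-D3(BJ)/def2-SVP in the gas phase. My final level comes with a barrier of 30.5 kcal/mol in electronic energy above the reactant at its lowest located minimum at ωB97M-V/def2-TZVP//B3LYP-D3(BJ)/def2-SVP in the gas phase.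

Now the two sides of the step, in the same order. How do they stand against each other? The geometry's own level yields a 0.6 kcal/mol reaction energy in electronic energy between the separate, relaxed molecules of the two sides at B3LYP-D3(BJ)/def2-SVP in the gas phase. The first single point has a 3.6 kcal/mol reaction energy in electronic energy between the separate, relaxed molecules of the two sides at B3LYP/6-31G(d)//B3LYP-D3(BJ)/def2-SVP in the gas phase. The next one comes with a -1.9 kcal/mol reaction energy in electronic energy between the separate, relaxed molecules of the two sides at B3LYP-D3(BJ)/def2-TZVP//B3LYP-D3(BJ)/def2-SVP in the gas phase. I move on and note a 1.2 kcal/mol reaction energy in electronic energy between the separate, relaxed molecules of the two sides at M06-2X/6-311+G(d,p)//B3LYP-D3(BJ)/def2-SVP in the gas phase. Then I write down a 0.5 kcal/mol reaction energy in electronic energy between the separate, relaxed molecules of the two sides at M06-2X/def2-TZVP//B3LYP-D3(BJ)/def2-SVP in the gas phase. My final entry is a 3.1 kcal/mol reaction energy in electronic energy between the separate, relaxed molecules of the two sides at ωB97M-V/def2-TZVP//B3LYP-D3(BJ)/def2-SVP in the gas phase.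

Back to the barrier, and to the shift of each level against the geometry's own. I keep the same order. In electronic energy in the gas phase, the change from B3LYP-D3(BJ)/def2-SVP to B3LYP/6-31G(d)//B3LYP-D3(BJ)/def2-SVP raises the barrier, counted from the reactant at its lowest located minimum, by 1.1 kcal/mol. I take the next one. In electronic energy in the gas phase, the change from B3LYP-D3(BJ)/def2-SVP to B3LYP-D3(BJ)/def2-TZVP//B3LYP-D3(BJ)/def2-SVP lowers the barrier, counted from the reactant at its lowest located minimum, by 1.7 kcal/mol. Now the other name, with its first basis set. In electronic energy in the gas phase, the change from B3LYP-D3(BJ)/def2-SVP to M06-2X/6-311+G(d,p)//B3LYP-D3(BJ)/def2-SVP raises the barrier, counted from the reactant at its lowest located minimum, by 2.6 kcal/mol. Its second basis set comes now. In electronic energy in the gas phase, the change from B3LYP-D3(BJ)/def2-SVP to M06-2X/def2-TZVP//B3LYP-D3(BJ)/def2-SVP raises the barrier, counted from the reactant at its lowest located minimum, by 2.5 kcal/mol. One level remains. In electronic energy in the gas phase, the change from B3LYP-D3(BJ)/def2-SVP to ωB97M-V/def2-TZVP//B3LYP-D3(BJ)/def2-SVP raises the barrier, counted from the reactant at its lowest located minimum, by 2.9 kcal/mol.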